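Notes to self on one step. The forecaster could see the structures, the bonds that change, the level, the medium and the question asked, and it could see no number from the calculation. The step as drawn is `C=C(C)[C:7]#[N:1].N[CH:3]=O>>C=C(C)/[CH:7]=[N:1]/[C:3](N)=O`. Partner A is `N[CH:3]=O`, which bears C3 and H3, and partner B is `C=C(C)[C:7]#[N:1]`, which bears N1 and C7.

Reading the drawing first. C3 carries H3, the amino group and the carbonyl oxygen. C7 is joined to the alkene carbon that also bears a methyl group, and C7-N1 is drawn triple on the left and double on the right. C7-H3 and N1-C3 form, and C3-H3 breaks. That makes two bonds forming and one breaking. At the transition state the reacting atoms form a ring of four atoms.

Now the forecast. The forecaster reasoned that H3 would move across as a hydride and that N1 would attack C3. It argued that the small ring and the acute bridge for H3 would make the step costly. It thought the triple bond would have to bend strongly before the new bonds gave anything back. The forecaster judged that the alkene on C7 and the amino group on C3 would change this cost only modestly. It guessed one figure for the barrier above the complex of the two partners. H3 should sit about midway between two carbons of comparable affinity. The forecaster guessed one length each for C3-H3 and C7-H3, and it expected a transition state neither clearly early nor late but central.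

Now to the calculation. The level is ωB97M-V/def2-TZVP//B3LYP-D3(BJ)/def2-SVP in the gas phase and the energies are given in electronic energy, unless something else is named; a barrier is counted from the complex of the two partners. Over the whole step it has a reaction energy in electronic energy between the minima at the two ends of the path at ωB97M-V/def2-TZVP//B3LYP-D3(BJ)/def2-SVP in the gas phase that comes to -9.3 kcal/mol. The climb has two figures here. One is a barrier of 75.4 kcal/mol in electronic energy above the separated molecules at B3LYP-D3(BJ)/def2-SVP in the gas phase. The other, the one to keep, is a barrier of 88.1 kcal/mol in electronic energy above the complex of the two partners at ωB97M-V/def2-TZVP//B3LYP-D3(BJ)/def2-SVP in the gas phase. The blind forecast of 50.0 kcal/mol for the barrier in electronic energy above the complex of the two partners at ωB97M-V/def2-TZVP//B3LYP-D3(BJ)/def2-SVP in the gas phase was 38.1 kcal/mol too low.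

What is paid for at the top? The electronic distortion energy of partner B at B3LYP-D3(BJ)/def2-SVP in the gas phase, 14.4 kcal/mol, is smaller than that of partner A, 35.6 kcal/mol. Beside those two distortion costs stands an electronic interaction energy of 25.3 kcal/mol between the two distorted partners at the transition state at B3LYP-D3(BJ)/def2-SVP in the gas phase. On the orbital side, the gap from the HOMO of partner B to the LUMO of partner A at B3LYP-D3(BJ)/def2-SVP, 8.4 eV, is larger than the gap from the HOMO of partner A to the LUMO of partner B at B3LYP-D3(BJ)/def2-SVP, 5.6 eV.

Next the geometry of the hydrogen in transit. Along the path the bonds change in one stage. The path takes H3 from a C3-H3 distance of 1.12 Å at the reactant end of the path to a C3-H3 distance of 1.46 Å at the transition state. The forecast of 1.38 Å for C3-H3 was 0.08 Å too short, which counts as a hit. Measured from the other carbon, H3 is bound for a C7-H3 distance of 1.10 Å at the product end of the path and has reached a C7-H3 distance of 1.38 Å at the transition state. The forecast of 1.40 Å for C7-H3 was 0.02 Å too long, which counts as a hit. The remaining new link in the ring is bound for an N1-C3 distance of 1.44 Å at the product end of the path and stands at an N1-C3 distance of 1.96 Å at the transition state.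

Then the electronic side of the same structure. By bond order is meant the Wiberg bond order in the IAO basis, by charge the IAO charge, at B3LYP-D3(BJ)/def2-SVP. The two forming bonds show C7-H3 with a bond order of 0.42 at the transition state and N1-C3 with a bond order of 0.36. The breaking bond shows C3-H3 with a bond order of 0.35, and the nitrile link shows C7-N1 with a bond order of 2.13. For charge, partner A has given up 0.20 e of charge at the transition state, and partner B has taken up 0.20 e of charge at the transition state.

Last question: how far has each bond come? C7-H3 has covered 46% of the way to its product bond order at the transition state, and N1-C3 has covered 36% of the way to its product bond order. C3-H3 has covered 61% of the way to its product bond order. On average the three forming and breaking bonds stand at 48% of their change in bond order, with a synchronicity of 0.86 at the transition state. As for the look of the transition state, the blind forecast that the transition state would be central holds: the transition state is central.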